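Which bonds have to be made and which have to be broken in `CC[N-:2]/[N+:1](C)=[N:3]/C.CO[CH:5]=[CH2:7]>>CC[N:2]1[N:1](C)[N:3](C)[CH2:7][C@@H:5]1OC`? Two bonds form, N3-C7 and N2-C5. No bond breaks outright. N3-N1 drops to a single bond, and C7-C5 drops to a single bond. In the product, N3, which carries a methyl group, is joined to the methylene end C7, and N2, which carries the ethyl group, is joined to C5, which carries the methoxy group. The product holds a five-membered ring of N1, N2, N3, C7 and C5.

The step drawn here, read from left to right, is a 1,3-dipolar cycloaddition of an azimine to an alkene.

What does a sceptic need to know before accepting any height for this step? To begin with, where the structures come from. The saddle point and the minima on both sides were optimised at B3LYP-D3(BJ)/def2-SVP, and every other level here is a single point on those structures. At the saddle point the reacting atoms form a ring of five atoms, and the transition state is endo. Two questions stay open. How high is the barrier at each level? And how far does each value stand from the one at the level of the geometry?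

The level is B3LYP-D3(BJ)/def2-SVP in the gas phase, the energies are given in electronic energy and a barrier is counted from the separated molecules, unless something else is named. On that footing the step costs a 14.4 kcal/mol barrier above the separated molecules, in electronic energy at B3LYP-D3(BJ)/def2-SVP in the gas phase. What does another level give for this barrier? One single point brings a 13.7 kcal/mol barrier above the separated molecules, in electronic energy at PBE0-D3(BJ)/def2-SVP//B3LYP-D3(BJ)/def2-SVP in the gas phase. A second brings a 14.8 kcal/mol barrier above the separated molecules, in electronic energy at M06-2X/6-31G(d)//B3LYP-D3(BJ)/def2-SVP in the gas phase. A third brings a 19.9 kcal/mol barrier above the separated molecules, in electronic energy at ωB97M-V/def2-TZVP//B3LYP-D3(BJ)/def2-SVP in the gas phase.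

Now the other end of the path: how much energy separates the two sides? The starting figure is a reaction energy of -33.9 kcal/mol between the separate, relaxed molecules of the two sides, in electronic energy at B3LYP-D3(BJ)/def2-SVP in the gas phase. The first single point brings a reaction energy of -41.3 kcal/mol between the separate, relaxed molecules of the two sides, in electronic energy at PBE0-D3(BJ)/def2-SVP//B3LYP-D3(BJ)/def2-SVP in the gas phase. The second brings a reaction energy of -42.0 kcal/mol between the separate, relaxed molecules of the two sides, in electronic energy at M06-2X/6-31G(d)//B3LYP-D3(BJ)/def2-SVP in the gas phase. The third brings a reaction energy of -36.6 kcal/mol between the separate, relaxed molecules of the two sides, in electronic energy at ωB97M-V/def2-TZVP//B3LYP-D3(BJ)/def2-SVP in the gas phase.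

What remains to be known is the size of each shift in the barrier, taken in the same order. For the first single point, set against B3LYP-D3(BJ)/def2-SVP, PBE0-D3(BJ)/def2-SVP//B3LYP-D3(BJ)/def2-SVP moves the barrier, counted from the separated molecules, by 0.7 kcal/mol: the two values count as about the same; both barriers are in electronic energy in the gas phase. For the second, set against B3LYP-D3(BJ)/def2-SVP, M06-2X/6-31G(d)//B3LYP-D3(BJ)/def2-SVP moves the barrier, counted from the separated molecules, by 0.4 kcal/mol: the two values count as about the same; both barriers are in electronic energy in the gas phase. For the third, set against B3LYP-D3(BJ)/def2-SVP, ωB97M-V/def2-TZVP//B3LYP-D3(BJ)/def2-SVP raises the barrier, counted from the separated molecules, by 5.5 kcal/mol; both barriers are in electronic energy in the gas phase.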